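`CC[N+:1](=[CH2:2])[O-:8].CO[C:6]#[CH:9]>>CC[N:1]1[CH2:2][CH:9]=[C:6](OC)[O:8]1`

`c1ccc([N+:1](=[CH2:2])[O-:8])cc1.CO[C:6]#[CH:9]>>CO[C:6]1=[CH:9][CH2:2][N:1](c2ccccc2)[O:8]1`

The pair shown is made of two reactions of a single class: from left to right as drawn, a 1,3-dipolar cycloaddition of a nitrone to an alkyne each time.

The single change between the two structures is the group on N1: an ethyl group in the ethyl member, a phenyl group in the phenyl member. On the left-hand side of each reaction stand two separate molecules. One is the nitrone, in which N1 carries a formal positive charge and is doubly bonded to the methylene carbon C2 and singly bonded to O8, which carries a formal negative charge. The other is the alkyne, whose triple bond joins C9, bearing a hydrogen, to C6, bearing a methoxy group. On the right-hand side of each reaction stands one uncharged molecule with a five-membered ring of N1, C2, C9, C6 and O8. This side has two bonds that the left-hand side lacks: C2-C9 is a new bond, and O8-C6 is a new bond. No connection between atoms is gone. C2-N1 drops to a single bond, C9-C6 is a double bond in the ring, and the formal charges on N1 and O8 are gone. On both sides, the ethyl or phenyl group is bonded directly to N1, an atom whose bonds change.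

Two reaction energies within 1.0 kcal/mol of each other are too close to call; otherwise the more negative one is named as the lower; the four reaction energies are electronic energies, computed for the gas phase; at neither level is a structure relaxed again: reactants and products stand as optimised at B3LYP-D3(BJ)/def2-SVP; both reaction energies are defined alike: the difference between the separate, relaxed molecules of the two sides, with the left-hand side subtracted.

The reaction energies at B3LYP-D3(BJ)/def2-SVP are -59.2 kcal/mol (the ethyl member) and -64.3 kcal/mol (the phenyl member); the difference comes to 5.1 kcal/mol, and the lower value belongs to the phenyl member.

At ωB97M-V/def2-TZVP the reaction energy of the ethyl member is -61.3 kcal/mol and that of the phenyl member -64.5 kcal/mol: a difference of 3.2 kcal/mol, and the phenyl member lies lower.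

Subtracting the ethyl member's reaction energy from the phenyl member's gives the energy of a formal exchange: the phenyl member's reaction forwards, the ethyl member's backwards.

From B3LYP-D3(BJ)/def2-SVP to ωB97M-V/def2-TZVP, -2.1 kcal/mol is the shift of the ethyl member's reaction energy and -0.2 kcal/mol that of the phenyl member's; the difference reads -5.1 kcal/mol at B3LYP-D3(BJ)/def2-SVP and -3.2 kcal/mol at ωB97M-V/def2-TZVP and so changes by 1.9 kcal/mol.

For this class the count runs over 293 pairs, which draw on 297 reactions: signs aside, the median is 0.9 kcal/mol for a reaction energy's shift and 0.7 kcal/mol for a difference's change, and 1.9 kcal/mol bounds the change in eight pairs out of ten; for the 188 pairs that can be ranked at B3LYP-D3(BJ)/def2-SVP, the ranking at ωB97M-V/def2-TZVP is the same in 174, reversed in none and too close to call in 14; this pair was itself counted.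

In the case of one more pair from this class, the difference at ωB97M-V/def2-TZVP can be put equal to the one at B3LYP-D3(BJ)/def2-SVP, a rule that is off by 1.9 kcal/mol or less eight times out of ten; the ranking is kept in 174 of 188 ranked pairs; one reaction energy alone shifts by 0.9 kcal/mol in the median, more than the 0.7 kcal/mol of a difference but short of double; the counts compare one setting with the other and give no verdict on either level.

In this pair the difference changes by 1.9 kcal/mol, within the rule's 1.9 kcal/mol; and the phenyl member keeps the lower reaction energy from B3LYP-D3(BJ)/def2-SVP to ωB97M-V/def2-TZVP.

How often such an estimate holds was counted on some computed cases of the class; for further cases it may hold less often.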